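Let us start with the ring of atoms in which the bonds change, and with the drawing that holds it: `O=[S@:5]1[O:8][CH2:3][CH:6]=[CH:9][C@@H:2]1c1ccc(Br)cc1>>O=[S:5]=[O:8].Brc1ccc(/[CH:2]=[CH:9]\[CH:6]=[CH2:3])cc1`. Where do you find that ring on the left? In the sultine `O=[S@:5]1[O:8][CH2:3][CH:6]=[CH:9][C@@H:2]1c1ccc(Br)cc1`, and you can walk round it: S5, O8, C3, C6, C9, C2 and back to S5. Six atoms make up this drawn ring, with sulfur and oxygen as neighbours in it, and one double bond, C6 to C9, on the far side from them. On the right stand two separate molecules, sulfur dioxide `O=S=O` and the diene `C=C/C=C\c1ccc(Br)cc1`. The step drawn here, read from left to right, is a retro-hetero-Diels-Alder loss of sulfur dioxide from a sultine to a diene.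

What has to happen to get from left to right? Two bonds break, and they are the two that tie the sulfur-oxygen unit to the carbon chain: C2-S5 and C3-O8. No new bond between separate atoms appears on the list. The other changes are changes of order. C2-C9 rises to a double bond, and so does C6-C3. C9-C6 drops to a single bond. O8-S5 rises to a double bond, which gives sulfur its second double bond to oxygen. All of this belongs to the same step. At the saddle point the reacting atoms form a ring of six atoms, and the shape is endo.

Now, what does each reacting atom carry? C2 bears a para-bromophenyl group and one hydrogen, and it is a stereocentre as drawn. So the aryl ring ends up on a terminal carbon of the diene, directly attached to the new C2-C9 double bond. C3 is a methylene end with two hydrogens, and it stays the unsubstituted terminus of the diene. C6 and C9 each carry one hydrogen and sit between those two ends. S5 carries the oxygen outside the ring, which stays on it throughout, and S5 is a stereocentre as drawn too. The bromine sits para to C2 on the aryl ring, and that ring has no bond on the list of changes.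

Energies are electronic, at B3LYP-D3(BJ)/def2-SVP in the gas phase, counted from the minimum at the reactant end of the path; how far a bond has come means the share made of its change in Wiberg bond order between the path's two ends. The barrier comes to 22.6 kcal/mol, the reaction energy to +9.4 kcal/mol. At the saddle point C2-S5 measures 2.39 Å (bond order 0.34) and C3-O8 measures 1.91 Å (bond order 0.45). At the saddle point the two breaking bonds have come 57% of their way on the mean; its class, 63 steps computed alike, has a median of 56%, with eight of ten from 52% to 57%: this step lies at the upper edge of that span, within a point of its end. Halved at the median of their reaction energies, +7.4 kcal/mol, these steps show a median of 54% at the saddle points of the less uphill half and of 56% in the other half: in this class the bonds have come less far at the saddle points of the less uphill steps; this step is of the more uphill half. Taken class by class, 116 classes computed alike: the classes' saddle points lie at a median of 27% in the third with the most downhill median reaction energies (-107.7 kcal/mol to -31.9 kcal/mol), 40% in the middle third, 51% in the third at the uphill end (-6.0 kcal/mol to +37.8 kcal/mol); this step's class, at +7.4 kcal/mol, belongs to the last third; for related steps textbooks know this direction, the more downhill the earlier the saddle point, as the Hammond postulate. A next step of this step's class has 4 points to allow for around the class's median: eight of ten or more of its steps keep within that; less far the less uphill that next step is.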